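A: Start from the drawing, `C[C:6]([N:1]=[N+:2]=[N-:9])=[CH2:4]`. C6 carries a methyl group, the methylene end C4 and the azide nitrogen N1. From N1 the chain runs on to N2, which has the formal positive charge, and ends at N9, which has the formal negative charge.

B: And the product is `C[C:6]1=[N:1][N:2]=[N:9][CH2:4]1`. What has to happen to get there?

A: One new bond, C4-N9, forms. C4, C6, N1, N2 and N9 then make a ring of five atoms, and the methyl group stays outside it on C6. In the drawing, C4-C6 and N1-N2 drop to single bonds and C6-N1 rises to a double bond. Both formal charges are gone in the product.

B: So everything happens inside one molecule, and the reacting atoms are the ring atoms themselves. Three things are open for me. Does the path run through an intermediate? Where on it does the transition state lie? How high is the climb?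

A: On the shape, the path has a single stage.

B: Then let us walk along it. Which bond do we watch, and in what terms?

A: C4-N9 is the bond that closes the ring, and its length and bond order tell where the closure stands. For the terms, bond orders are Wiberg bond orders in the IAO basis. For the heights, energies are given in electronic energy at B3LYP-D3(BJ)/def2-SVP in the gas phase, unless something else is named, and a barrier is counted from the minimum at the reactant end of the path.

B: Take a point on the reactant side. How close is the terminal nitrogen to the methylene carbon there, and what has been paid?

A: The calculation finds that at 26% of the stretch of the path in which the bonds change the electronic energy at B3LYP-D3(BJ)/def2-SVP in the gas phase is 33.5 kcal/mol above the minimum at the reactant end of the path, with C4-N9 at 2.29 Å (bond order 0.30).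

B: Where is the top from there?

A: According to the calculation, the transition state lies at 37% of the stretch of the path in which the bonds change.

B: How does that rank in terms of bond change?

A: Judged by how far the bond changes have come, the transition state is early.

B: Then there is a stretch of path beyond the top. Look at the same pair of atoms on the product side. What does the ring look like there?

A: In the calculation, at 74% of the stretch of the path in which the bonds change the electronic energy at B3LYP-D3(BJ)/def2-SVP in the gas phase is 20.7 kcal/mol above the minimum at the reactant end of the path, with C4-N9 at 1.84 Å (bond order 0.81).

B: Now the height itself. What does the path give for the climb?

A: The calculation gives a barrier of 35.0 kcal/mol in electronic energy above the minimum at the reactant end of the path at B3LYP-D3(BJ)/def2-SVP in the gas phase.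

B: Is there a second value on the same geometries?

A: Yes, the calculation also gives a barrier of 33.3 kcal/mol in electronic energy above the minimum at the reactant end of the path at ωB97M-V/def2-TZVP//B3LYP-D3(BJ)/def2-SVP in the gas phase.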